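`[CH:8]#[N+:6][CH2-:5].COC(OC)/[CH:2]=[CH:3]\C`

C8-C2 and C5-C3 are the two bonds I have to make in `[CH:8]#[N+:6][CH2-:5].COC(OC)/[CH:2]=[CH:3]\C>>COC(OC)[C@@H:2]1[CH:8]=[N:6][CH2:5][C@@H:3]1C`. C2-C3 drops to a single bond, and N6-C8 drops from a triple to a double bond. C2 carries the dimethoxymethyl group and C3 carries the methyl group. C8 and C5 are the two carbon ends of `[CH:8]#[N+:6][CH2-:5]`, with N6 between them. So the ring in the drawn product runs C2, C8, N6, C5, C3, and that makes five atoms. The step drawn here, read from left to right, is a 1,3-dipolar cycloaddition of a nitrile ylide to an alkene.

I take the saddle point and the minima on both sides as optimised at B3LYP-D3(BJ)/def2-SVP. Every other level I use is a single point on those geometries. Three things are open for me now. How high is this barrier? How far does the number differ from level to level? How much energy lies between the two sides? One convention comes before any number: the level is B3LYP-D3(BJ)/def2-SVP in the gas phase, the energies are given in electronic energy and a barrier is counted from the separated molecules, unless something else is named.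

I take the shifts before the barriers, one functional after another and one basis set after another. I start here: in electronic energy in the gas phase, the change from B3LYP-D3(BJ)/def2-SVP to B3LYP/6-31G(d)//B3LYP-D3(BJ)/def2-SVP raises the barrier, counted from the separated molecules, by 5.9 kcal/mol. Now the next basis set: in electronic energy in the gas phase, the change from B3LYP-D3(BJ)/def2-SVP to B3LYP/def2-SVP//B3LYP-D3(BJ)/def2-SVP raises the barrier, counted from the separated molecules, by 7.2 kcal/mol. Now the next functional: in electronic energy in the gas phase, the change from B3LYP-D3(BJ)/def2-SVP to M06-2X/def2-TZVP//B3LYP-D3(BJ)/def2-SVP raises the barrier, counted from the separated molecules, by 2.1 kcal/mol. One level remains: in electronic energy in the gas phase, the change from B3LYP-D3(BJ)/def2-SVP to PBE0-D3(BJ)/def2-TZVP//B3LYP-D3(BJ)/def2-SVP moves the barrier, counted from the separated molecules, by 0.1 kcal/mol: the two values count as about the same.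

Now I write down the barriers themselves, in the same order. I begin with the geometry's own level, where the step has a 5.3 kcal/mol barrier at B3LYP-D3(BJ)/def2-SVP in the gas phase, in electronic energy, above the separated molecules. The calculation then finds an 11.2 kcal/mol barrier at B3LYP/6-31G(d)//B3LYP-D3(BJ)/def2-SVP in the gas phase, in electronic energy, above the separated molecules. Beside it I put a 12.5 kcal/mol barrier at B3LYP/def2-SVP//B3LYP-D3(BJ)/def2-SVP in the gas phase, in electronic energy, above the separated molecules. The next entry is a 7.4 kcal/mol barrier at M06-2X/def2-TZVP//B3LYP-D3(BJ)/def2-SVP in the gas phase, in electronic energy, above the separated molecules. I finish the barriers with a 5.4 kcal/mol barrier at PBE0-D3(BJ)/def2-TZVP//B3LYP-D3(BJ)/def2-SVP in the gas phase, in electronic energy, above the separated molecules.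

One question is left: what lies between the two ends of the step? I begin again with the geometry's own level, which gives a reaction energy of -71.5 kcal/mol at B3LYP-D3(BJ)/def2-SVP in the gas phase, in electronic energy, between the separate, relaxed molecules of the two sides. Next I note a reaction energy of -67.8 kcal/mol at B3LYP/6-31G(d)//B3LYP-D3(BJ)/def2-SVP in the gas phase, in electronic energy, between the separate, relaxed molecules of the two sides. Beside it stands a reaction energy of -64.3 kcal/mol at B3LYP/def2-SVP//B3LYP-D3(BJ)/def2-SVP in the gas phase, in electronic energy, between the separate, relaxed molecules of the two sides. Then comes a reaction energy of -75.2 kcal/mol at M06-2X/def2-TZVP//B3LYP-D3(BJ)/def2-SVP in the gas phase, in electronic energy, between the separate, relaxed molecules of the two sides. I close with a reaction energy of -78.3 kcal/mol at PBE0-D3(BJ)/def2-TZVP//B3LYP-D3(BJ)/def2-SVP in the gas phase, in electronic energy, between the separate, relaxed molecules of the two sides.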